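`CC[C:3](=[O:9])/[CH:1]=[C:7](/C)[O:8][SiH:6](C)C`

The bonds to be made and broken, O9-Si6 and O8-Si6, stand in the labelled reaction `CC[C:3](=[O:9])/[CH:1]=[C:7](/C)[O:8][SiH:6](C)C>>CC/[C:3]([O:9][SiH:6](C)C)=[CH:1]/[C:7](C)=[O:8]`. The step drawn here, read from left to right, is a 1,5-shift of a silyl group between the two oxygens of a silyl enol ether of a 1,3-dicarbonyl compound.

The reactant has three carbons in a row, C3, C1 and C7, and an oxygen on each of the outer two. C3 is the carbon of a ketone: it carries an ethyl group, is doubly bonded to O9 and is singly bonded to C1. C1 bears one hydrogen and is doubly bonded to C7. C7 carries a methyl group and is singly bonded to O8, which links it to the silicon. Si6 bears one hydrogen and two methyl groups in addition to O8. O9 has C3 as its one neighbour in the reactant. The ethyl group, the methyl group on C7, the hydrogen on C1 and the three substituents on Si6 lie outside the bonds that change, and each appears unaltered in the product.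

At the silicon, O9-Si6 forms and O8-Si6 breaks. Between the carbons, C3-C1 rises to a double bond and C1-C7 drops to a single bond. Between carbon and oxygen, C7-O8 rises to a double bond and O9-C3 drops to a single bond. The product has its ketone at C7, and C3 now bears the ethyl group, the silylated oxygen O9 and a double bond to C1.

Gas phase, electronic energies, barriers from the reactant at its lowest located minimum; the geometries come from B3LYP-D3(BJ)/def2-SVP. +0.3 kcal/mol: by so much this step's barrier moves from B3LYP-D3(BJ)/def2-SVP, 7.4 kcal/mol, to B3LYP-D3(BJ)/def2-TZVP, 7.7 kcal/mol. Eight of ten of the 49 steps of its class computed alike show a move between +0.2 kcal/mol and +1.5 kcal/mol, with a median of +0.8 kcal/mol: this step lies inside that span. In eight of ten or more of these steps the class's median, added to the barrier at B3LYP-D3(BJ)/def2-SVP, gave the barrier at B3LYP-D3(BJ)/def2-TZVP to within 0.7 kcal/mol: on a next step of the class computed alike allow for that much. On this step itself 7.4 kcal/mol with the median added gives 8.2 kcal/mol, 0.5 kcal/mol from the 7.7 kcal/mol at B3LYP-D3(BJ)/def2-TZVP: within that allowance.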